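Look at what is drawn in `O=C(C(F)(F)F)[C:5]1=[CH:2][CH2:4][O:3][C:7](=O)[CH2:6]1`. The ring as drawn has six atoms. C5 carries a carbonyl group, and that carbonyl group bears the trifluoromethyl group. C7 carries the ring's own carbonyl oxygen and is joined to O3, and O3 is joined to the methylene carbon C4. The other methylene carbon, C6, stands between C5 and C7.

What has to change? C6-C7 breaks and C4-O3 breaks, which sets free `O=[C:7]=[O:3]` and leaves `[CH2:4]=[CH:2][C:5](=[CH2:6])C(=O)C(F)(F)F`. C6-C5 rises to a double bond, C2-C4 rises to a double bond, O3-C7 rises to a double bond, and C5-C2 drops to a single bond.

Now ask how high the saddle point of this step stands. Is there one number for that? You need a convention first: barriers are counted from the reactant at its lowest located minimum; unless something else is named they are given in electronic energy, in the gas phase, at ωB97M-V/def2-TZVP//B3LYP-D3(BJ)/def2-SVP. On that footing the calculation gives a barrier in electronic energy above the reactant at its lowest located minimum at ωB97M-V/def2-TZVP//B3LYP-D3(BJ)/def2-SVP in the gas phase that comes to 51.5 kcal/mol.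

What happens when you change the kind of energy? Start with vibrations at their lowest level: here you have a barrier in electronic energy with zero-point energy above the reactant at its lowest located minimum at ωB97M-V/def2-TZVP//B3LYP-D3(BJ)/def2-SVP in the gas phase that comes to 49.1 kcal/mol. Next on the ladder comes a barrier in enthalpy above the reactant at its lowest located minimum at ωB97M-V/def2-TZVP//B3LYP-D3(BJ)/def2-SVP in the gas phase that comes to 49.1 kcal/mol. Then you reach a barrier in free energy (harmonic, 1 atm) above the reactant at its lowest located minimum at ωB97M-V/def2-TZVP//B3LYP-D3(BJ)/def2-SVP in the gas phase that comes to 50.3 kcal/mol.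

And the soft vibrations? The treatment of low modes after Grimme gives each vibration an entropy between that of a harmonic oscillator and that of a free rotor, the closer to the rotor the softer the vibration, while zero-point energy and enthalpy stay harmonic. With that treatment you find a barrier in free energy (low modes after Grimme, 1 atm) above the reactant at its lowest located minimum at ωB97M-V/def2-TZVP//B3LYP-D3(BJ)/def2-SVP in the gas phase that comes to 49.7 kcal/mol.

What about the standard state? In the harmonic case the calculation has a barrier in free energy (harmonic, 1 M) above the reactant at its lowest located minimum at ωB97M-V/def2-TZVP//B3LYP-D3(BJ)/def2-SVP in the gas phase that comes to 50.3 kcal/mol. With Grimme's low modes you get a barrier in free energy (low modes after Grimme, 1 M) above the reactant at its lowest located minimum at ωB97M-V/def2-TZVP//B3LYP-D3(BJ)/def2-SVP in the gas phase that comes to 49.7 kcal/mol.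

Now hold the geometries still and change the method. With the saddle point and the minima on both sides kept as optimised at B3LYP-D3(BJ)/def2-SVP, the barrier in electronic energy above the reactant at its lowest located minimum in the gas phase comes to 45.4 kcal/mol at B3LYP-D3(BJ)/def2-SVP, 45.3 kcal/mol at B3LYP/6-31G(d), 51.2 kcal/mol at PBE0-D3(BJ)/def2-SVP and 51.5 kcal/mol at ωB97M-V/def2-TZVP. Take the shifts one at a time. Going from B3LYP-D3(BJ)/def2-SVP to B3LYP/6-31G(d)//B3LYP-D3(BJ)/def2-SVP, in electronic energy in the gas phase, moves the barrier, counted from the reactant at its lowest located minimum, by 0.2 kcal/mol, which counts as about the same. Going from B3LYP-D3(BJ)/def2-SVP to PBE0-D3(BJ)/def2-SVP//B3LYP-D3(BJ)/def2-SVP, in electronic energy in the gas phase, raises the barrier, counted from the reactant at its lowest located minimum, by 5.7 kcal/mol.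

Does the medium move the number? Take acetonitrile first: going from the gas phase to a conductor-like polarizable continuum model of acetonitrile at B3LYP-D3(BJ)/def2-SVP, in electronic energy, moves the barrier, counted from the reactant at its lowest located minimum, by 0.3 kcal/mol, which counts as about the same, and going from the gas phase to the SMD (solvation model based on density) continuum model of acetonitrile at B3LYP-D3(BJ)/def2-SVP, in electronic energy, moves the barrier, counted from the reactant at its lowest located minimum, by 0.0 kcal/mol, which counts as about the same. Then toluene: going from the gas phase to a conductor-like polarizable continuum model of toluene at B3LYP-D3(BJ)/def2-SVP, in electronic energy, moves the barrier, counted from the reactant at its lowest located minimum, by 0.1 kcal/mol, which counts as about the same, and going from the gas phase to the SMD (solvation model based on density) continuum model of toluene at B3LYP-D3(BJ)/def2-SVP, in electronic energy, moves the barrier, counted from the reactant at its lowest located minimum, by 0.3 kcal/mol, which counts as about the same.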